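What can be read off the drawings before any energy is asked for? The diene `[CH2:6]=[CH:5]/[CH:4]=[CH:3]/Br` carries a bromine on C3, and its other end, C6, is an unsubstituted methylene. The aldehyde `CC(C)[CH:2]=[O:8]` has an isopropyl group on C2, next to O8. Two bonds form, C6-C2 and C3-O8, and the product `CC(C)[C@@H:2]1[CH2:6][CH:5]=[CH:4][C@@H:3](Br)[O:8]1` is a six-membered ring holding one oxygen. Within it C5-C4 rises to a double bond, while C6-C5, C4-C3 and C2-O8 each drop to a single bond. At the transition state the reacting atoms form a ring of six atoms, in the exo shape.

How high would one place the climb from the structures alone? The forecaster reasoned that the bromine does not make the diene a willing partner. It thought that the aldehyde, with only an alkyl branch on its carbon, is no better activated. It reasoned that both partners must be distorted before bonding pays off, so the barrier should stand above that of an activated pair. For the reaction energy the forecaster argued that trading two pi bonds for two sigma bonds should release energy. It expected the strong carbonyl pi bond to keep that release moderate.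

Which number is meant by the barrier has to be settled before one is quoted. Throughout, energies are given in electronic energy at ωB97M-V/def2-TZVP//B3LYP-D3(BJ)/def2-SVP in the gas phase, unless something else is named, and a barrier is counted from the separated molecules. The saddle point then stands at a barrier of 27.0 kcal/mol in electronic energy above the separated molecules at ωB97M-V/def2-TZVP//B3LYP-D3(BJ)/def2-SVP in the gas phase. On that height, the blind forecast of 27.0 kcal/mol for the barrier in electronic energy above the separated molecules at ωB97M-V/def2-TZVP//B3LYP-D3(BJ)/def2-SVP in the gas phase came out exactly right, which counts as a hit. The two sides of the reaction are separated by a reaction energy of -33.2 kcal/mol in electronic energy between the separate, relaxed molecules of the two sides at ωB97M-V/def2-TZVP//B3LYP-D3(BJ)/def2-SVP in the gas phase. The blind forecast of -18.0 kcal/mol for the reaction energy in electronic energy between the separate, relaxed molecules of the two sides at ωB97M-V/def2-TZVP//B3LYP-D3(BJ)/def2-SVP in the gas phase came out 15.2 kcal/mol too high.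

What becomes of the same saddle point in the other kinds of energy? For the vibrational ground level, going from electronic energy to electronic energy with zero-point energy at B3LYP-D3(BJ)/def2-SVP in the gas phase raises the barrier, counted from the separated molecules, by 2.1 kcal/mol. That leaves a barrier of 29.1 kcal/mol in electronic energy with zero-point energy above the separated molecules at ωB97M-V/def2-TZVP//B3LYP-D3(BJ)/def2-SVP in the gas phase. The enthalpy of activation is the difference in heat content between the saddle point and the reactants, thermal terms included. Here the calculation gives a barrier of 28.0 kcal/mol in enthalpy above the separated molecules at ωB97M-V/def2-TZVP//B3LYP-D3(BJ)/def2-SVP in the gas phase. Next, going from electronic energy to free energy (harmonic, 1 atm) at B3LYP-D3(BJ)/def2-SVP in the gas phase raises the barrier, counted from the separated molecules, by 15.5 kcal/mol. The result is a barrier of 42.5 kcal/mol in free energy (harmonic, 1 atm) above the separated molecules at ωB97M-V/def2-TZVP//B3LYP-D3(BJ)/def2-SVP in the gas phase. What does the standard state do to it? Quoted at the other one, the same harmonic treatment yields a barrier of 40.6 kcal/mol in free energy (harmonic, 1 M) above the separated molecules at ωB97M-V/def2-TZVP//B3LYP-D3(BJ)/def2-SVP in the gas phase. And how are the low modes handled? With the alternative treatment the climb comes out as a barrier of 43.1 kcal/mol in free energy (low modes after Grimme, 1 atm) above the separated molecules at ωB97M-V/def2-TZVP//B3LYP-D3(BJ)/def2-SVP in the gas phase. Both choices combined lead to a barrier of 41.2 kcal/mol in free energy (low modes after Grimme, 1 M) above the separated molecules at ωB97M-V/def2-TZVP//B3LYP-D3(BJ)/def2-SVP in the gas phase.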